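What does this open-chain aldehyde become, and how far does its barrier depend on the calculation used?

Start with what sits on the reacting atoms in the reaction as drawn, `O=C/[CH:4]=[CH:7]/COC/[CH:9]=[CH:3]/[CH:5]=[CH2:1]>>O=C[C@@H:4]1[CH2:1][CH:5]=[CH:3][C@@H:9]2COC[C@H:7]21`. As drawn, from left to right, this step is an intramolecular Diels-Alder reaction.

The reactant, `[CH2:1]=[CH:5]/[CH:3]=[CH:9]/COC/[CH:7]=[CH:4]/C=O`, is one chain in three parts. At one end lies the aldehyde: its formyl group sits on C4, and C4 is joined to C7 by a double bond. At the other end lies the diene, made of the C3-C9 double bond and the C1-C5 double bond, linked by the single bond C5-C3. C1 is a methylene end, and C3 and C5 each carry one hydrogen and no other group. The third part is the tether: C7 is attached to a methylene group, that methylene to an oxygen, the oxygen to a second methylene, and that one to C9. Three atoms therefore link C7 and C9.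

Two bonds form in this step. C1-C4 joins the methylene end of the diene to the carbon that bears the formyl group, and C9-C7 joins the two carbons that carry the tether. C4-C7 drops to a single bond, C1-C5 drops to a single bond, and C3-C9 drops to a single bond, while C5-C3 rises to a double bond.

New in the product, `O=C[C@@H:4]1[CH2:1][CH:5]=[CH:3][C@@H:9]2COC[C@@H:7]12`, is a six-membered carbocycle of C1, C5, C3, C9, C7 and C4, fused through C9-C7 to a five-membered ring that holds the oxygen. C1 is now a ring methylene, C4 still bears the formyl group, and C4, C7 and C9 are stereocentres as drawn.

Both barriers are electronic energies in the gas phase, counted from the reactant at its lowest located minimum, on geometries from B3LYP-D3(BJ)/def2-SVP. Between B3LYP/def2-SVP and B3LYP-D3(BJ)/def2-SVP this step's barrier moves by -7.0 kcal/mol: from 27.0 kcal/mol to 20.0 kcal/mol. Among the 329 steps of its class computed alike the median move is -7.3 kcal/mol; between -9.0 kcal/mol and -4.6 kcal/mol lie eight of ten: this step lies inside that span. The barrier at B3LYP/def2-SVP with the class's median added came within 2.7 kcal/mol of the barrier at B3LYP-D3(BJ)/def2-SVP in eight of ten or more of these steps: allow for as much on a next step of the class. This step's own sum, 19.7 kcal/mol, misses its barrier at B3LYP-D3(BJ)/def2-SVP by 0.3 kcal/mol: within the allowance.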